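Student: In `CC[C@@H:4]1[C:2](=O)[C:6](OC)=[C:5]1OC>>CC/[CH:4]=[C:5](\OC)[C:6](OC)=[C:2]=O`, which bonds have to be made and which have to be broken?

Tutor: C2-C4 has to break, and no two atoms that start apart become joined; the other changes lie between atoms that are already neighbours. The step drawn here, read from left to right, is an electrocyclic ring opening of a cyclobutenone to a vinylketene. Start with the reactant, which has a four-membered ring of C2, C4, C5 and C6. C2 is the carbonyl carbon, bonded to its oxygen and, in the ring, to C4 and C6. C4 is a stereocentre carrying an ethyl group and a hydrogen. C5 and C6 are joined by the ring double bond, and each bears a methoxy group. With C2-C4 broken, the ring is gone and an open chain runs C4, C5, C6, C2. C6-C5 drops to a single bond. C5-C4 rises to a double bond. C2-C6 also rises to a double bond, and C2 now has two double bonds, one to C6 and one to its oxygen.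

Both barriers are electronic energies in the gas phase, counted from the minimum at the reactant end of the path, on geometries from B3LYP-D3(BJ)/def2-SVP. +0.6 kcal/mol: by so much this step's barrier moves from M06-2X/def2-TZVP, 30.5 kcal/mol, to ωB97M-V/def2-TZVP, 31.1 kcal/mol. That move has a median of +0.9 kcal/mol in its class (96 steps computed alike) and runs from +0.6 kcal/mol to +1.5 kcal/mol in eight of ten: this step lies at the lower edge of that span. Add the class's median to a barrier at M06-2X/def2-TZVP: in eight of ten or more of these steps the sum lay within 0.6 kcal/mol of the barrier at ωB97M-V/def2-TZVP; on a next step of the class allow for as much. This step's own barriers, 30.5 kcal/mol at M06-2X/def2-TZVP and 31.1 kcal/mol at ωB97M-V/def2-TZVP, differ by 0.6 kcal/mol; the sum with the median, 31.4 kcal/mol, is 0.3 kcal/mol off, within the allowance. The 96 steps counted include this step.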